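Let us put the step on the board: `O[CH:1]=[O:5].C[CH:8]([OH:9])[CH:6](C)C>>C[CH:8]=[O:9].C[CH:6](C)[CH:1](O)[OH:5]`. The forecaster pictured a concerted transfer of a carbon group: C6 would pass from C8 to C1 while H9 would pass from O9 to O5. It reasoned that an alkyl group would be migrating where one might have looked for a hydrogen.

Before we follow that thought, we should read the drawing with care. Partner A is `C[CH:6](C)[CH:8](C)[OH:9]`, which bears H9, C6, C8 and O9, and partner B is `[O:5]=[CH:1]O`, which bears C1 and O5. C8 carries O9 and a methyl group and is joined to C6, and C6 carries two methyl groups. C1 carries O5 as its carbonyl oxygen, and it also carries a hydroxyl group. Two bonds form, C1-C6 and O5-H9, and two break, C6-C8 and H9-O9. C8-O9 rises to a double bond and C1-O5 drops to a single bond. The reacting atoms C1, O5, H9, O9, C8 and C6 make up a ring of six.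

Now back to the forecaster's train of thought. The forecaster reasoned that alkyl groups would migrate poorly in a cyclic arrangement of this kind, because a carbon fragment with its directional bonding would bridge two centres less comfortably than a hydrogen. It expected both partial bonds to C6 to be long. It judged that the hydroxyl group on C1 would make C1 a weaker acceptor than an aldehyde carbon, and that this would raise the barrier further. The forecaster reasoned that one carbonyl would be traded for another and one carbon-carbon single bond for another. It concluded that the energy balance should be close to neutral, and that the transition state should sit roughly midway. The forecaster guessed one value for the barrier, one for the forming C1-C6 distance and one for the stretched H9-O9 distance, and it expected a central transition state.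

Now to the saddle point itself. The calculation finds a single imaginary frequency of 792i cm-1, and the path runs in one stage.

Let us take the new carbon-carbon contact. The optimised structure has C1-C6 measuring 2.16 Å at the transition state, on the way to C1-C6 measuring 1.53 Å at the product end of the path. The blind forecast of 2.15 Å for C1-C6 at the transition state is 0.01 Å shorter than the calculated value and counts as a hit.

Over at the hydrogen, the bond it gives up starts from H9-O9 measuring 0.98 Å at the reactant end of the path and stands at H9-O9 measuring 1.10 Å at the transition state. The forecast of 1.15 Å for H9-O9 is 0.05 Å longer than the calculated value and counts as a hit.

On the carbon-carbon bond that breaks we have C6-C8 measuring 1.54 Å at the reactant end of the path and C6-C8 measuring 2.33 Å at the transition state. At the receiving oxygen, the computed path has O5-H9 measuring 1.31 Å and O5-H9 measuring 0.98 Å at the product end of the path.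

How far has each bond come? We need one convention for that: the bond orders are of Wiberg's kind, in the IAO basis and the charges are IAO charges, at B3LYP-D3(BJ)/def2-SVP. On the carbon side of the ring, C1-C6 has made 44% of its change in bond order at the transition state, and C6-C8 has made 65% of its change in bond order. On the hydrogen side, O5-H9 has made 37% of its change in bond order, and H9-O9 has made 37% of its change in bond order. Across the whole ring, on average the four forming and breaking bonds stand at 46% of their change in bond order, with a synchronicity of 0.86 at the transition state. The blind forecast that the transition state would be central holds: the transition state is central.

Charge crosses between the molecules as well: partner A has given up 0.20 e of charge at the transition state, and partner B has taken up 0.20 e of charge at the transition state.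

What does the climb cost? What follows is electronic energy at M06-2X/def2-TZVP on geometries from B3LYP-D3(BJ)/def2-SVP in the gas phase wherever nothing else is named, with each barrier counted from the separated molecules. The step as a whole carries an 11.2 kcal/mol reaction energy in electronic energy between the separate, relaxed molecules of the two sides at M06-2X/def2-TZVP//B3LYP-D3(BJ)/def2-SVP in the gas phase. At this level, the step is more uphill than the near-neutral balance that the forecaster expected.

Bending the molecules into the saddle geometry has its price: the electronic distortion energy of partner B at B3LYP-D3(BJ)/def2-SVP in the gas phase, 16.9 kcal/mol, is smaller than that of partner A, 87.8 kcal/mol. Set against this cost stands an electronic interaction energy of -38.5 kcal/mol between the two distorted partners at the transition state at B3LYP-D3(BJ)/def2-SVP in the gas phase. The 87.8 kcal/mol of electronic energy to distort partner A, the 16.9 kcal/mol of electronic energy to distort partner B and the electronic interaction energy of -38.5 kcal/mol between them add up to the barrier of 66.2 kcal/mol in electronic energy above the separated molecules at B3LYP-D3(BJ)/def2-SVP in the gas phase.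

The figure we carry away from the board is a barrier of 75.4 kcal/mol in electronic energy above the separated molecules at M06-2X/def2-TZVP//B3LYP-D3(BJ)/def2-SVP in the gas phase. The blind forecast of 55.0 kcal/mol for the barrier in electronic energy above the separated molecules at M06-2X/def2-TZVP//B3LYP-D3(BJ)/def2-SVP in the gas phase lies 20.4 kcal/mol under the calculated value.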